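`C/[C:7](O)=[C:2](O)\[C:3](N)=[CH:6]/N`

A: Start with the bonds. C7-C6 forms between the two ends of the open chain `C/[C:7](O)=[C:2](O)\[C:3](N)=[CH:6]/N`. C2-C7 drops to a single bond, C2-C3 rises to a double bond, and C3-C6 drops to a single bond.

B: So the chain closes on itself. What does the product look like?

A: It is `C[C@@:7]1(O)[C:2](O)=[C:3](N)[C@@H:6]1N`, a ring of four carbon atoms. C7 carries a methyl group and a hydroxyl group, C2 a hydroxyl group, C3 an amino group, and C6 an amino group and a hydrogen.

B: And at the saddle point, which atoms take part?

A: C7, C2, C3 and C6; at the transition state the reacting atoms form a ring of four atoms. The saddle point and the minima on both sides were optimised at B3LYP-D3(BJ)/def2-SVP in the gas phase. The other levels are single points on those geometries.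

B: Then two things are open. How high is the barrier at the geometry's own level? What do the other levels make of the same saddle point?

A: A convention before any energy: energies are given in electronic energy at B3LYP-D3(BJ)/def2-SVP in the gas phase, unless something else is named, and a barrier is counted from the minimum at the reactant end of the path.

B: Good. The geometry's own level, then.

A: For the ring closure the calculation finds a barrier in electronic energy above the minimum at the reactant end of the path at B3LYP-D3(BJ)/def2-SVP in the gas phase that comes to 42.6 kcal/mol.

B: Now the same name without the dispersion term.

A: There the closure has a barrier in electronic energy above the minimum at the reactant end of the path at B3LYP/def2-SVP//B3LYP-D3(BJ)/def2-SVP in the gas phase that comes to 42.8 kcal/mol.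

B: And the remaining level?

A: That single point yields a barrier in electronic energy above the minimum at the reactant end of the path at ωB97M-V/def2-TZVP//B3LYP-D3(BJ)/def2-SVP in the gas phase that comes to 43.7 kcal/mol.

B: What about the energy of the closed ring against the open chain?

A: At the geometry's own level the step shows a reaction energy in electronic energy between the minima at the two ends of the path at B3LYP-D3(BJ)/def2-SVP in the gas phase that comes to 6.5 kcal/mol. Next in the same order comes a reaction energy in electronic energy between the minima at the two ends of the path at B3LYP/def2-SVP//B3LYP-D3(BJ)/def2-SVP in the gas phase that comes to 6.2 kcal/mol. The remaining single points yield a reaction energy in electronic energy between the minima at the two ends of the path at ωB97M-V/def2-TZVP//B3LYP-D3(BJ)/def2-SVP in the gas phase that comes to 3.1 kcal/mol.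

B: Back to the barrier. How does each stand against the geometry's own level?

A: In the same order of levels, going from B3LYP-D3(BJ)/def2-SVP to B3LYP/def2-SVP//B3LYP-D3(BJ)/def2-SVP, in electronic energy in the gas phase, moves the barrier, counted from the minimum at the reactant end of the path, by 0.2 kcal/mol, which counts as about the same.

B: And the other one?

A: Going from B3LYP-D3(BJ)/def2-SVP to ωB97M-V/def2-TZVP//B3LYP-D3(BJ)/def2-SVP, in electronic energy in the gas phase, raises the barrier, counted from the minimum at the reactant end of the path, by 1.1 kcal/mol.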